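In the forecaster's view, the first thing to see in `C=CC[N+:1](=[CH2:6])[O-:7].CC[C:5](C)=[CH2:3]>>C=CC[N:1]1[CH2:6][C@@:5](C)(CC)[CH2:3][O:7]1` was a single event that would close a five-membered ring. As drawn, from left to right, this step is a 1,3-dipolar cycloaddition of a nitrone to an alkene. Partner A is `C=CC[N+:1](=[CH2:6])[O-:7]`, which bears N1, C6 and O7, and partner B is `[CH2:3]=[C:5](C)CC`, which bears C3 and C5. In partner A a formally positive N1 is doubly bonded to C6 and singly bonded to a negatively charged O7, and N1 also carries an allyl group. Partner B is an alkene whose C5 carries a methyl and an ethyl group, while C3 is a terminal methylene. Two bonds form, C6-C5 and O7-C3, and the ring they close runs through N1, C6, C5, C3 and O7. As it closes, C6-N1 drops to a single bond, and so does C5-C3. C5 ends up bonded to four carbons.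

The forecaster reasoned that this pairing was the harder of the two possible orientations. It reasoned that C6-C5 should stay long at the transition state, while O7-C3 should be considerably further on. The forecaster argued that the two alkyl groups on C5 would stabilise developing positive character there, and that this would favour an advanced oxygen-carbon bond. The forecaster judged that the cost of building a quaternary carbon would push the free-energy barrier up. It also reasoned that the loss of translational and rotational freedom on going from the preformed complex to one cyclic transition state would add to that cost. Overall the transition state should stand at a central position along the path.

The search for the saddle point ends at a structure with a single imaginary frequency of 411i cm-1. The path runs in one stage. Of the stretching of the two forming bonds in the imaginary mode, C6-C5 makes up 59%. On the carbon-carbon side, the optimised structure has C6-C5 measuring 2.12 Å at the transition state. The forecast of 2.35 Å for C6-C5 proved 0.23 Å too long. The carbon-oxygen contact stands at O7-C3 measuring 2.10 Å. The forecast of 2.05 Å for O7-C3 proved 0.05 Å too short, which counts as a hit. For scale, the finished ring has C6-C5 measuring 1.54 Å at the product end of the path and O7-C3 measuring 1.41 Å.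

The next matter is how far each contact has come at the saddle point. The bond orders are of Wiberg's kind, in the IAO basis and the charges are IAO charges, at B3LYP-D3(BJ)/def2-SVP. The bond order of C6-C5 at the transition state, 0.42, and that of O7-C3, 0.38, are about the same. Of the bonds already present in the partners, the transition state has C6-N1 with a bond order of 1.34 at the transition state, C5-C3 with a bond order of 1.46 and N1-O7 with a bond order of 1.21. C6-C5 has covered 43% of the way to its product bond order, and O7-C3 has covered 39% of the way to its product bond order. On average the two forming bonds stand at 41% of their change in bond order. As to the position along the path, the blind forecast that the transition state would be central holds: this is a central transition state.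

What remains is the energy. Energies are given in free energy (low modes after Grimme, 1 M) at ωB97M-V/def2-TZVP//B3LYP-D3(BJ)/def2-SVP in the gas phase and a barrier is counted from the complex of the two partners, unless something else is named. This step's numbers are for its exo transition state, which lies above the endo one. Bending the two molecules into their saddle-point shapes comes at a price. The electronic distortion energy of partner A at B3LYP-D3(BJ)/def2-SVP in the gas phase, 15.6 kcal/mol, is larger than that of partner B, 12.4 kcal/mol. Opposing that price stands an electronic interaction energy of -15.9 kcal/mol between the two distorted partners at the transition state at B3LYP-D3(BJ)/def2-SVP in the gas phase. The 15.6 kcal/mol of electronic energy to distort partner A, the 12.4 kcal/mol of electronic energy to distort partner B and the electronic interaction energy of -15.9 kcal/mol between them add up to the barrier of 12.1 kcal/mol in electronic energy above the separated molecules at B3LYP-D3(BJ)/def2-SVP in the gas phase. Over the whole path the calculation places a reaction energy that comes to -22.5 kcal/mol between the minima at the two ends of the path, in free energy (low modes after Grimme, 1 M) at ωB97M-V/def2-TZVP//B3LYP-D3(BJ)/def2-SVP in the gas phase. The step itself faces a barrier that comes to 24.0 kcal/mol above the complex of the two partners, in free energy (low modes after Grimme, 1 M) at ωB97M-V/def2-TZVP//B3LYP-D3(BJ)/def2-SVP in the gas phase. The blind forecast of 22.5 kcal/mol for the barrier in free energy (low modes after Grimme, 1 M) above the complex of the two partners at ωB97M-V/def2-TZVP//B3LYP-D3(BJ)/def2-SVP in the gas phase proved 1.5 kcal/mol too low, which counts as a hit.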